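What sits on the reacting atoms of `CC[C:1](C)=[N+:7]=[N-:4].NC(=O)[CH:9]=[CH2:6]>>CC[C@:1]1(C)[N:7]=[N:4][CH2:6][C@@H:9]1C(N)=O`? In the diazo compound on the left, C1 is the diazo carbon. It carries a methyl group and an ethyl group and has no hydrogen. C1 is doubly bonded to N7, the central nitrogen, which bears the formal positive charge. N7 is doubly bonded to N4, the terminal nitrogen, which bears the formal negative charge. Neither nitrogen carries a substituent.

What does the partner on the left bring? It is an alkene with a primary amide group. C9 bears that amide group through the carbonyl carbon, and it also bears one hydrogen. C6, doubly bonded to C9, is a methylene end with two hydrogens and no substituent. The carbonyl carbon stands next to C9, and the amide nitrogen lies two bonds away from C9.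

As drawn, from left to right, this step is a 1,3-dipolar cycloaddition of a diazo compound to an alkene.

Which bonds change as drawn? Two new bonds form, and each joins the diazo compound to the alkene. C1-C9 forms between the diazo carbon and the alkene carbon that bears the amide group. N4-C6 forms between the terminal nitrogen and the methylene end. C1-N7 drops to a single bond. C9-C6 drops to a single bond. N7 and N4 are joined by a double bond on both sides of the arrow as drawn, and the formal charges on these two atoms are absent from the right-hand side. Every atom of both molecules ends up in the one product.

What does that product look like? It holds a five-membered ring, running from C1 through N7, N4, C6 and C9 back to C1. C1 still carries its methyl and ethyl groups, now with bonds to C9 and N7, so it is a stereocentre as drawn. C9 still carries the amide group and its hydrogen, with bonds to C1 and C6, and it is a stereocentre as drawn too. C6 is a ring methylene bonded to N4. The methyl, ethyl and amide groups therefore stand on two neighbouring ring carbons, and the two ring nitrogens carry no substituent.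

Counted from the complex of the two partners, the energies are electronic, at B3LYP-D3(BJ)/def2-SVP in the gas phase; how far a bond has come is measured by the share made of its change in Wiberg bond order from end to end of the path. This step's barrier is 11.7 kcal/mol and its reaction energy -27.0 kcal/mol. The saddle point has C1-C9 at 2.29 Å (bond order 0.32) and N4-C6 at 2.15 Å (bond order 0.37).

34%: so far, on the mean, the two forming bonds have come at the saddle point; over 657 steps of the class, computed alike, the median is 34%, and the middle eight tenths run from 27% to 39%: this step lies inside that span. These steps split at their median reaction energy, -23.3 kcal/mol: the more downhill half has its saddle points at a median of 32%, the other half at 37%: in this class the bonds have come less far at the saddle points of the more downhill steps; this step is of the more downhill half. Its class beside two others computed alike, in the order of their median reaction energies; each gives that median and the median of how far the bonds have come at the saddle points: a 1,3-dipolar cycloaddition of a nitrile ylide to an alkene, 166 steps: -61.9 kcal/mol, 23%; this step's class, 657 steps: -23.3 kcal/mol, 34%; a 1,3-shift of a silyl group from nitrogen to oxygen, 46 steps: +9.2 kcal/mol, 51%. A next step of this step's class has 7 points to allow for around the class's median: eight of ten or more of its steps keep within that; less far the more downhill that next step is. For steps of this kind the more reliable ωB97M-V/def2-TZVP puts the reaction energy about 8 kcal/mol lower than B3LYP-D3(BJ)/def2-SVP does, which would make it about -35 kcal/mol for this step. At ωB97M-V/def2-TZVP the median reaction energy for this step's class would be about -31 kcal/mol in place of -23.3 kcal/mol. At ωB97M-V/def2-TZVP the median reaction energy for the 1,3-dipolar cycloaddition of a nitrile ylide to an alkene would be about -70 kcal/mol in place of -61.9 kcal/mol.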